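In `C/[CH:9]=[CH:2]/[CH-:3][N+:1]#[C:8]c1cc(F)cc(F)c1>>C[C@H:9]1[CH:2]=[CH:3][N:1]=[C:8]1c1cc(F)cc(F)c1`, a methyl group sits on C9, and an aryl ring with two fluorine atoms, both meta to its point of attachment, sits on C8. The step drawn here, read from left to right, is a 1,5-electrocyclisation of a C-vinyl nitrile ylide. The reactant is an open chain of five heavy atoms, running C9, C2, C3, N1, C8, with the methyl-bearing carbon at one end and the aryl-bearing carbon at the other. Its formal charges stand next to each other: the negative one on C3, which carries one hydrogen, and the positive one on N1, which is singly bonded to C3 and triply bonded to C8. C2 and C9 each carry one hydrogen and share a double bond, drawn trans, with C3 and the methyl group on opposite sides. C8-C9 forms and closes a five-membered ring of C9, C2, C3, N1 and C8. C2-C9 drops to a single bond, and C3-C2 rises to a double bond. The product is neutral as drawn, with a double bond between N1 and C8, and C9 is a stereocentre bearing the methyl group and one hydrogen. Geometries from B3LYP-D3(BJ)/def2-SVP; on them electronic energies in the gas phase, barriers from the reactant at its lowest located minimum. -2.7 kcal/mol: by so much this step's barrier moves from B3LYP-D3(BJ)/def2-SVP, 12.0 kcal/mol, to ωB97M-V/def2-TZVP, 9.3 kcal/mol. In its class the 145 steps computed alike have a median move of -2.7 kcal/mol; the middle eight tenths reach from -3.6 kcal/mol to -2.0 kcal/mol: this step lies inside that span. The barrier at ωB97M-V/def2-TZVP of a next step computed alike is estimated by its barrier at B3LYP-D3(BJ)/def2-SVP with the class's median added, give or take 0.9 kcal/mol: for eight of ten or more of the counted steps the allowance was enough. Left as they are, this step's two barriers are 2.7 kcal/mol apart; the sum with the median is 9.3 kcal/mol, 0.0 kcal/mol the distance left: within the allowance. The 145 steps counted include this step.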